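Question: for the cycloaddition `COC(=O)[CH:1]=[N+:9]=[N-:2].NC(=O)[CH:4]=[CH2:8]>>COC(=O)[C@@H:1]1[N:9]=[N:2][CH2:8][C@H:4]1C(N)=O`, what does "the barrier" mean, and which numbers can carry that name?

Begin with the groups on the reacting atoms. In `COC(=O)[CH:1]=[N+:9]=[N-:2]` the carbon C1 carries a hydrogen and the methyl ester group, and it is joined to N9, which bears the formal positive charge. N9 is joined to the terminal N2, which bears the formal negative charge. In `NC(=O)[CH:4]=[CH2:8]` the carbon C4 carries the primary amide group, while C8 is an unsubstituted methylene end. Two bonds form: C1-C4 forms and N2-C8 forms. C1-N9 drops to a single bond, and C4-C8 drops to a single bond. The product `COC(=O)[C@@H]1N=NC[C@H]1C(N)=O` is a ring in which ester and amide stand on neighbouring carbons. At the saddle point the reacting atoms form a ring of five atoms.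

How high is this saddle point, and counted from where? A convention comes before any number: energies are given in electronic energy at ωB97M-V/def2-TZVP//B3LYP-D3(BJ)/def2-SVP in the gas phase, unless something else is named, and a barrier is counted from the separated molecules. Under that convention the calculation finds a 14.7 kcal/mol barrier in electronic energy above the separated molecules at ωB97M-V/def2-TZVP//B3LYP-D3(BJ)/def2-SVP in the gas phase.

Now the starting point of the count. The two partners form a complex on their way to the saddle point, and this complex is a zero of its own. From there the climb comes out as a 22.8 kcal/mol barrier in electronic energy above the complex of the two partners at ωB97M-V/def2-TZVP//B3LYP-D3(BJ)/def2-SVP in the gas phase. How distant are the two zeros from each other? In the optimised structures, counted from the complex of the two partners the barrier in electronic energy at B3LYP-D3(BJ)/def2-SVP in the gas phase is 11.6 kcal/mol higher than counted from the separated molecules. The depth of the complex is no sharp number here: in a double-zeta basis close partners borrow each other's basis functions, and that lowers both the complex and the transition state by a few kcal/mol against the separated molecules.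

Which numbers come out when the geometries are kept and the method is changed? Computed side by side, on the geometries optimised at B3LYP-D3(BJ)/def2-SVP, the saddle point's and those of the minima on both sides, the barrier in electronic energy above the separated molecules in the gas phase comes to 9.7 kcal/mol at B3LYP-D3(BJ)/def2-SVP, 16.3 kcal/mol at B3LYP/6-31G(d), 11.4 kcal/mol at M06-2X/6-31G(d), 8.8 kcal/mol at PBE0-D3(BJ)/def2-SVP and 14.7 kcal/mol at ωB97M-V/def2-TZVP. What is the shift in each case? For one of the functionals, going from B3LYP-D3(BJ)/def2-SVP to B3LYP/6-31G(d)//B3LYP-D3(BJ)/def2-SVP, in electronic energy in the gas phase, raises the barrier, counted from the separated molecules, by 6.7 kcal/mol. For another, going from B3LYP-D3(BJ)/def2-SVP to M06-2X/6-31G(d)//B3LYP-D3(BJ)/def2-SVP, in electronic energy in the gas phase, raises the barrier, counted from the separated molecules, by 1.7 kcal/mol. For the remaining one, going from B3LYP-D3(BJ)/def2-SVP to PBE0-D3(BJ)/def2-SVP//B3LYP-D3(BJ)/def2-SVP, in electronic energy in the gas phase, moves the barrier, counted from the separated molecules, by 0.9 kcal/mol, which counts as about the same.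

What does a surrounding medium do to the same saddle point? Two solvents were treated, each with two models. In one case, going from the gas phase to a conductor-like polarizable continuum model of acetonitrile at B3LYP-D3(BJ)/def2-SVP, in electronic energy, raises the barrier, counted from the separated molecules, by 3.2 kcal/mol. In the next, going from the gas phase to the SMD (solvation model based on density) continuum model of acetonitrile at B3LYP-D3(BJ)/def2-SVP, in electronic energy, raises the barrier, counted from the separated molecules, by 2.1 kcal/mol. In the third case, going from the gas phase to a conductor-like polarizable continuum model of toluene at B3LYP-D3(BJ)/def2-SVP, in electronic energy, raises the barrier, counted from the separated molecules, by 1.7 kcal/mol. In the fourth, going from the gas phase to the SMD (solvation model based on density) continuum model of toluene at B3LYP-D3(BJ)/def2-SVP, in electronic energy, raises the barrier, counted from the separated molecules, by 1.2 kcal/mol.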